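Groups at the reacting atoms, straight off the drawing of `CC[N+:5]([CH-:6][CH:9]=[CH2:4])=[CH2:3]>>CC[N:5]1[CH:6]=[CH:9][CH2:4][CH2:3]1`: N5 carries an ethyl group, C3 is a bare methylene end, and C6 carries a vinyl group made up of C9 and C4. The step drawn here, read from left to right, is a 1,5-electrocyclisation of a C-vinyl azomethine ylide.

Now the reactant, `[CH2:4]=[CH:9][CH-:6][N+:5](=[CH2:3])CC`, atom by atom. N5 has three neighbours: the ethyl carbon, C3 and C6. It is double-bonded to C3 and single-bonded to C6, and it bears a formal plus charge. C6 bears one hydrogen and the formal minus charge, and it stands between N5 and C9. The two opposite charges sit on neighbouring atoms, so the molecule as a whole is neutral. C9 bears one hydrogen, is single-bonded to C6 and double-bonded to C4. C4 is a methylene end, just like C3. Read along the chain, the reacting atoms run C3, N5, C6, C9, C4, with a methylene at each end and the ethyl group as the one substituent on that chain.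

Four bonds change. C3-C4 forms and joins the two methylene ends. N5-C3 drops to a single bond. C9-C4 drops to a single bond. C6-C9 rises to a double bond.

The product, `CC[N:5]1[CH:6]=[CH:9][CH2:4][CH2:3]1`, is a five-membered ring of one nitrogen and four carbons. C3 and C4 are now ring methylenes with two hydrogens each, C6 and C9 bear one hydrogen each and share the ring's double bond, and N5 is a neutral ring nitrogen bearing the ethyl group.

Both barriers are electronic energies in the gas phase, counted from the reactant at its lowest located minimum, on geometries from B3LYP-D3(BJ)/def2-SVP. Between B3LYP-D3(BJ)/def2-SVP and ωB97M-V/def2-TZVP this step's barrier moves by -1.4 kcal/mol: from 11.7 kcal/mol to 10.3 kcal/mol. Of its class 49 steps are computed alike: for them that move has a median of -1.6 kcal/mol, and eight of ten lie between -1.9 kcal/mol and -0.7 kcal/mol: this step lies inside that span. A next step of this class computed alike: its barrier at B3LYP-D3(BJ)/def2-SVP plus the class's median, give or take 0.9 kcal/mol, is what to expect at ωB97M-V/def2-TZVP: it held in eight of ten or more of these steps. On this step itself 11.7 kcal/mol with the median added gives 10.1 kcal/mol, 0.2 kcal/mol from the 10.3 kcal/mol at ωB97M-V/def2-TZVP: within that allowance; with nothing added the two barriers lie 1.4 kcal/mol apart; this step is one of the 49 steps counted.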